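Take the bonds that have to be made, and the ones that only change, straight from the drawn reaction: `COc1ccc([C:5](=[O:7])[CH:6]=[C:2]=[O:1])cc1.CO[C:4]#[CH:9]>>COc1ccc(-[c:5]2[o:7][c:4](OC)[cH:9][c:2](=[O:1])[cH:6]2)cc1`. As drawn, from left to right, this step is a [4+2] cycloaddition of an alpha-oxoketene with an alkyne to a 4H-pyran-4-one.

The alpha-oxoketene `COc1ccc([C:5](=[O:7])[CH:6]=[C:2]=[O:1])cc1` is a three-carbon chain on a benzene ring. C5 is a ketone carbon: it carries the benzene ring, a double bond to O7 and a single bond to C6. C6 bears one hydrogen and a double bond to C2, and C2 has a double bond to O1. The benzene ring also has a methoxy group para to C5, and that group takes no part in the bond changes as drawn. The alkyne `[CH:9]#[C:4]OC` has two carbons: C4 carries a methoxy group and a triple bond to C9, and C9 is the terminal carbon with one hydrogen.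

Two bonds form, and each joins one molecule to the other. O7-C4 links the ketone oxygen to the alkyne carbon that bears the methoxy group, and C2-C9 links the ketene carbon to the terminal alkyne carbon. The other changes are changes of bond order in the existing skeleton, with the product written in localised bonds: C5-C6 rises to a double bond, O7-C5 drops to a single bond, C6-C2 drops to a single bond, and C4-C9 drops to a double bond. No bond breaks outright, and the product holds every atom of both molecules.

What is new in the product is a six-membered ring that runs O7, C5, C6, C2, C9, C4 and back to O7. C5 now bears the methoxyphenyl group, C4 the methoxy group and C2 the carbonyl oxygen O1, and C6 and C9 each keep one hydrogen.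

Counted from the separated molecules: electronic energies, gas phase, geometries from B3LYP-D3(BJ)/def2-SVP throughout. -0.4 kcal/mol: by so much this step's barrier moves from M06-2X/def2-TZVP, 10.7 kcal/mol, to ωB97M-V/def2-TZVP, 10.3 kcal/mol. Its class, 47 steps computed alike, has a median of -0.8 kcal/mol for that change, with eight of ten from -1.6 kcal/mol to -0.2 kcal/mol: this step lies inside that span. For a next step of this class computed alike: add the class's median to the barrier at M06-2X/def2-TZVP and allow for 0.8 kcal/mol: so near the sum came to the barrier at ωB97M-V/def2-TZVP in eight of ten or more of these steps. Held against this step: the sum, 9.9 kcal/mol, lies 0.4 kcal/mol from the barrier at ωB97M-V/def2-TZVP, 10.3 kcal/mol: inside the allowance.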